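What exactly changes in `[CH3:4][OH:6].COC[N:9]=[CH2:7]>>[CH2:4]=[O:6].COC[NH:9][CH3:7]`, and what do two calculations make of it?

Start with the groups at the reacting atoms. C4 is the carbon of methanol: it carries H4, two further hydrogens and the oxygen O6, and O6 bears H6. In the imine, C7 is a methylene end, double-bonded to N9, and N9 carries a methoxymethyl group. The step drawn here, read from left to right, is an uncatalysed transfer of two hydrogens from an alcohol to an imine. The products are formaldehyde and an amine in which C7 is a methyl group on N9. H4 leaves C4 and passes to C7: H4-C7 is a new bond and H4-C4 is lost. H6 leaves O6 and passes to N9: H6-N9 is a new bond and O6-H6 is lost. C4-O6 rises to a double bond, and C7-N9 drops to a single bond.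

Reaction energies are differences between the separate, relaxed molecules of the two sides; only the level of the energy changes: the geometries are those of B3LYP-D3(BJ)/def2-SVP; all energies are electronic energies in the gas phase. At B3LYP-D3(BJ)/def2-SVP this step's reaction energy is -6.1 kcal/mol; at B3LYP-D3(BJ)/def2-TZVP it is -3.8 kcal/mol; the shift is +2.3 kcal/mol. Over 168 counted steps of this class, the shift has its median at +2.1 kcal/mol; +1.2 kcal/mol to +3.2 kcal/mol holds eight of ten; this step, one of those counted, lies inside that span. With a further step of this class in hand, add 2.1 kcal/mol to the value at B3LYP-D3(BJ)/def2-SVP, and the result estimates its reaction energy at B3LYP-D3(BJ)/def2-TZVP; the margin is 1.1 kcal/mol, as far as that span reaches from the median; that margin is on the change of level alone. On this step: -6.1 kcal/mol plus 2.1 kcal/mol gives -4.0 kcal/mol; the calculation at B3LYP-D3(BJ)/def2-TZVP has -3.8 kcal/mol, 0.2 kcal/mol away, inside the margin.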